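Notes to self on one step, drawn here: `C=C/[CH:2]=[N+:7](/C)[O-:9].CC(=O)[C:4](C)=[CH2:1]>>C=C[C@H:2]1[N:7](C)[O:9][C@@:4](C)(C(C)=O)[CH2:1]1`. The forecaster reasoned from the start that the two new bonds should form at different paces.

As drawn, from left to right, this step is a 1,3-dipolar cycloaddition of a nitrone to an alkene.

First, what the drawing shows. C2 is the carbon of the nitrone and carries a vinyl group. N7 carries a methyl group, and O9 is the negatively charged oxygen on N7. In the alkene partner, C1 is the unsubstituted methylene end, and C4 carries a methyl group and the acetyl group. Two bonds form, C2-C1 and O9-C4. A five-membered ring closes in the product, made of C2, N7, O9, C4 and C1, and C4 ends up quaternary. C2-N7 drops to a single bond, and C1-C4 drops to a single bond.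

Now the forecast, kept short. The forecaster mistook the carbon C2 for the nucleophilic end, which in a nitrone is the oxygen, and reasoned that C1 would be the easier site for C2. It expected O9 to have a harder approach to C4, a centre about to become quaternary. The forecaster concluded that C2-C1 should be the shorter bond at the saddle point and that O9-C4 should stay longer.

On the height of the climb, the forecaster argued that the acetyl group should lower the acceptor orbital of the alkene and polarize the double bond. Still taking C2 for the nucleophilic end, it reasoned that this should help C2 attack C1. It thought the vinyl group on C2 would take some reactivity from the nitrone through delocalization. The forecaster assumed that the double substitution at C4 and the entropic cost of joining two molecules would keep the free-energy barrier up.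

On the look of the saddle point, the forecaster pictured both bonds as still long against their final lengths. It judged bond formation to be only moderately progressed there. The forecaster concluded that the transition state should be early.

Now the calculation. The saddle point in these notes is the exo one, s-cis at the carbonyl group on C4, and its reacting atoms form a ring of five atoms. It carries a single imaginary frequency of 459i cm-1. The path has a single stage.

Start with the carbon-carbon bond. The product ring has C2-C1 at 1.54 Å at the product end of the path, and the saddle point has C2-C1 at 2.05 Å at the transition state. The forecast of 2.18 Å for C2-C1 turned out 0.13 Å too long, which counts as a hit.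

The oxygen side is next. The optimised structures have O9-C4 at 1.44 Å at the product end of the path and O9-C4 at 2.16 Å at the transition state. The forecast of 2.38 Å for O9-C4 turned out 0.22 Å too long.

A definition for what comes next: bond orders are Wiberg bond orders in the IAO basis and charges are IAO charges, at B3LYP-D3(BJ)/def2-SVP. How far have the forming bonds come? The saddle point has C2-C1 with a bond order of 0.49 at the transition state and O9-C4 with a bond order of 0.32. Among the bonds already present in the reactants, it has C2-N7 with a bond order of 1.23, C1-C4 with a bond order of 1.40 and N7-O9 with a bond order of 1.22. C2-C1 stands at 50% of its change in bond order, and O9-C4 stands at 34% of its change in bond order. On average the two forming bonds stand at 42% of their change in bond order. The calculation also reports a synchronicity of 0.81 at the transition state. The vibration tells its part: of the stretching of the two forming bonds in the imaginary mode, C2-C1 makes up 77%. At the transition state, O9-C4 is less advanced than C2-C1. On where this places the saddle point along the path: the blind forecast that the transition state would be early does not hold: the transition state is central.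

Charges next, atom by atom, from the reactants to the saddle point. O9 goes from a charge of -0.52 e on O9 at the reactant end of the path to a charge of -0.43 e on O9 at the transition state. C2 goes from a charge of -0.08 e on C2 at the reactant end of the path to a charge of -0.02 e on C2 at the transition state. C1 goes from a charge of -0.27 e on C1 at the reactant end of the path to a charge of -0.29 e on C1 at the transition state. C4 goes from a charge of -0.02 e on C4 at the reactant end of the path to a charge of 0.01 e on C4 at the transition state.

Now the energies. Unless something else is named, an energy here is a free energy (harmonic, 1 atm) at ωB97M-V/def2-TZVP on geometries from B3LYP-D3(BJ)/def2-SVP in the gas phase and a barrier is counted from the separated molecules. The calculation puts the whole step at a reaction energy of -16.2 kcal/mol at ωB97M-V/def2-TZVP//B3LYP-D3(BJ)/def2-SVP in the gas phase, in free energy (harmonic, 1 atm), between the separate, relaxed molecules of the two sides.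

Going from the gas phase to the SMD (solvation model based on density) continuum model of acetonitrile at B3LYP-D3(BJ)/def2-SVP, in electronic energy, raises the barrier, counted from the separated molecules, by 2.8 kcal/mol. For the other medium, going from the gas phase to the SMD (solvation model based on density) continuum model of toluene at B3LYP-D3(BJ)/def2-SVP, in electronic energy, raises the barrier, counted from the separated molecules, by 2.4 kcal/mol.

Last comes the height of the climb itself. In the calculation, on the geometries optimised at B3LYP-D3(BJ)/def2-SVP, the saddle point's and those of the minima on both sides, the barrier in free energy (harmonic, 1 atm) above the separated molecules in the gas phase comes to 23.7 kcal/mol at B3LYP-D3(BJ)/def2-SVP, 33.5 kcal/mol at B3LYP/6-31G(d), 30.2 kcal/mol at B3LYP-D3(BJ)/def2-TZVP, 22.1 kcal/mol at PBE0-D3(BJ)/def2-SVP and 28.5 kcal/mol at ωB97M-V/def2-TZVP. The blind forecast of 27.0 kcal/mol for the barrier in free energy (harmonic, 1 atm) above the separated molecules at ωB97M-V/def2-TZVP//B3LYP-D3(BJ)/def2-SVP in the gas phase turned out 1.5 kcal/mol too low, which counts as a hit.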